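`CO/[C:6]([CH:7]=[CH2:8])=[CH:9]\COC/[CH:2]=[CH:5]/OC`

A methoxy group sits on C6 and a second one on C5. C8 is a plain methylene end, and C7 carries one hydrogen. C9 bears a chain of a methylene, an ether oxygen and a methylene, and that chain runs across to C2. Which atoms are meant to meet? Read as drawn, the step is `CO/[C:6]([CH:7]=[CH2:8])=[CH:9]\COC/[CH:2]=[CH:5]/OC>>CO[C:6]1=[CH:7][CH2:8][C@@H:5](OC)[C@@H:2]2COC[C@H:9]12`. As drawn, from left to right, this step is an intramolecular Diels-Alder reaction.

Two bonds form, C8-C5 and C9-C2. C7-C6 rises to a double bond. C8-C7, C6-C9 and C5-C2 each drop to a single bond. The drawn product holds a six-membered ring of carbons fused to a five-membered ring that contains the ether oxygen.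

What would those two methoxy groups do to the climb? The forecaster reasoned that two donor-substituted partners would match poorly in their orbitals, and it expected the barrier to pay for that mismatch. The chain should hold C9 and C2 closest, so C9-C2 would change before C8-C5. The forecaster assumed no strong push toward either extreme; the transition state should then lie central, and the path should run in one stage.

Those are claims to be tested. On energies, barriers are counted from the minimum at the reactant end of the path; unless something else is named they are given in electronic energy, in the gas phase, at B3LYP-D3(BJ)/def2-SVP. For the bonds, by bond order is meant the Wiberg bond order in the IAO basis.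

How far apart are C8 and C5, and C9 and C2, on the climb? At 24% of the stretch of the path in which the bonds change the electronic energy at B3LYP-D3(BJ)/def2-SVP in the gas phase is 20.5 kcal/mol above the minimum at the reactant end of the path, with C8-C5 at 2.49 Å (bond order 0.13), C9-C2 at 2.41 Å (0.14).

Where does the transition state lie? The transition state lies at 44% of the stretch of the path in which the bonds change. The blind forecast that the transition state would be central does not hold: judged by how far the bond changes have come, the transition state is early.

How high is that saddle point? The calculation gives a barrier of 24.9 kcal/mol in electronic energy above the minimum at the reactant end of the path at B3LYP-D3(BJ)/def2-SVP in the gas phase. Beside it stands a barrier of 30.5 kcal/mol in electronic energy above the minimum at the reactant end of the path at ωB97M-V/def2-TZVP//B3LYP-D3(BJ)/def2-SVP in the gas phase. On the height, the blind forecast of 30.0 kcal/mol for the barrier in electronic energy above the minimum at the reactant end of the path at B3LYP-D3(BJ)/def2-SVP in the gas phase was 5.1 kcal/mol too high.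

Does C9-C2 really change before C8-C5? The blind forecast that C9-C2 would change before C8-C5 along the path does not hold: along the path C9-C2 and C8-C5 change together. Bond by bond, C9-C2 reaches half of its change at 52% of the stretch of the path in which the bonds change, and C8-C5 reaches half of its change at 54% of that stretch.

How many stages does the path have? The blind forecast that the path would run in one stage holds: along the path the bonds change in one stage.

What has become of C8-C5 and C9-C2 past the saddle point? At 96% of the stretch of the path in which the bonds change the electronic energy at B3LYP-D3(BJ)/def2-SVP in the gas phase is 17.9 kcal/mol below the minimum at the reactant end of the path, with C8-C5 at 1.67 Å (bond order 0.92), C9-C2 at 1.69 Å (0.91).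

The point at 96% of that stretch is not the path's end: its energy stands 19.8 kcal/mol above the minimum at the product end of the path. The step as drawn has a -37.7 kcal/mol reaction energy in electronic energy between the minima at the two ends of the path at B3LYP-D3(BJ)/def2-SVP in the gas phase.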